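The forecaster thought at once of a dipole closing onto a triple bond in one pass. Let us put the molecules on the board and follow that thought, colleagues. For the names, partner A is `C[C:3]#[N+:4][N-:7]c1ccccc1`, which bears C3, N4 and N7, and partner B is `C[C:6]#[C:9]C(F)(F)F`, which bears C6 and C9. As drawn, C3 carries a methyl group and is joined to N4, and N4 is joined to N7, which carries the phenyl ring. On the other molecule C6 carries a methyl group and C9 carries the trifluoromethyl group. The whole change is `C[C:3]#[N+:4][N-:7]c1ccccc1.C[C:6]#[C:9]C(F)(F)F>>C[c:3]1[n:4][n:7](-c2ccccc2)[c:6](C)[c:9]1C(F)(F)F`. Two new bonds are needed: C3-C9 forms and N7-C6 forms, so a five-membered ring closes.

The forecaster reasoned that the trifluoromethyl group would make the alkyne a good taker of electrons. It thought that the largest empty lobe would sit on the carbon remote from that group. The forecaster judged the phenyl-bearing nitrogen to be the nucleophilic end of the dipole, and it reasoned that the ring would help carry negative charge there. It therefore expected the nitrogen-carbon contact to be the shorter one at the saddle point. The carbon-carbon contact should stand at a longer distance, in the forecaster's view, since the methyl group and the trifluoromethyl group would press on each other. For the climb, the forecaster argued that a reactive dipole and an alkyne with such a group should give a narrow orbital gap. It expected a small extra cost from starting at the encounter complex. The forecaster reasoned that an energy-rich pair going to a pyrazole ring should release a great deal of energy, and it expected the transition state to lie early with the new bonds still long.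

Now we turn to the optimised saddle point and begin with geometry. At the carbon end of the dipole we find a C3-C9 distance of 2.32 Å at the transition state. On this contact, the forecast of 2.35 Å for C3-C9 came out 0.03 Å too long, which counts as a hit. At the nitrogen end the structure has an N7-C6 distance of 2.52 Å. The forecast of 2.20 Å for N7-C6 came out 0.32 Å too short. So the guess that the nitrogen-carbon contact would be the shorter one did not hold.

Next we ask how much bonding these contacts hold. A word on definitions: the bond orders are of Wiberg's kind, in the IAO basis and the charges are IAO charges, at B3LYP-D3(BJ)/def2-SVP. For the two contacts side by side, the bond order of C3-C9 at the transition state, 0.21, and that of N7-C6, 0.16, are about the same. In terms of progress, on average the two forming bonds stand at 15% of their change in bond order at the transition state. As to where the saddle point lies on the path, the blind forecast that the transition state would be early holds: the saddle point is early.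

What remains on the board is the height of the climb. Our convention is this: the level is ωB97M-V/def2-TZVP//B3LYP-D3(BJ)/def2-SVP in the gas phase and the energies are given in electronic energy, unless something else is named; a barrier is counted from the complex of the two partners. Across the functionals, with the saddle point and the minima on both sides kept as optimised at B3LYP-D3(BJ)/def2-SVP, the barrier in electronic energy above the complex of the two partners in the gas phase comes to 9.8 kcal/mol at B3LYP-D3(BJ)/def2-SVP, 10.6 kcal/mol at M06-2X/6-31G(d), 9.0 kcal/mol at PBE0-D3(BJ)/def2-SVP, 8.7 kcal/mol at PBE0-D3(BJ)/def2-TZVP and 10.7 kcal/mol at ωB97M-V/def2-TZVP. For the far side of the path we get a reaction energy of -104.8 kcal/mol in electronic energy between the minima at the two ends of the path at ωB97M-V/def2-TZVP//B3LYP-D3(BJ)/def2-SVP in the gas phase. The climb itself is a barrier in electronic energy above the complex of the two partners at ωB97M-V/def2-TZVP//B3LYP-D3(BJ)/def2-SVP in the gas phase that comes to 10.7 kcal/mol. Set against that figure, the blind forecast of 13.0 kcal/mol for the barrier in electronic energy above the complex of the two partners at ωB97M-V/def2-TZVP//B3LYP-D3(BJ)/def2-SVP in the gas phase came out 2.3 kcal/mol too high.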